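A: Start with the groups on the reacting atoms in `FC(F)(F)[C:9](=[NH:7])[O:8][CH2:5]/[CH:6]=[CH:4]\c1cccnc1>>FC(F)(F)[C:9]([NH:7][C@H:4](c1cccnc1)[CH:6]=[CH2:5])=[O:8]`. The trifluoromethyl group sits on C9, which also bears N7 and O8. O8 is joined to the methylene carbon C5, and a pyridine ring sits on C4.

B: What has to change?

A: N7-C4 forms and O8-C5 breaks. C9-O8 rises to a double bond and N7-C9 drops to a single bond. C5-C6 rises to a double bond and C6-C4 drops to a single bond. The step drawn here, read from left to right, is a [3,3]-sigmatropic rearrangement of an allylic imidate to an amide (the Overman type). At the transition state the reacting atoms form a ring of six atoms, a chair.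

B: How high would one put the barrier from the structures alone?

A: The forecaster reasoned that the barrier would be the cost of the ring reorganization plus the cost of reaching the chair. It thought the trifluoromethyl group would weaken the carbon-oxygen single bond and make the nitrogen a poorer nucleophile. It judged that this imidate should rearrange at roughly the rate of an ordinary one. It expected the cis pyridine ring to sit pseudo-axial in the chair at some cost. It expected that ring to give part of the cost back by stabilizing partial radical or cationic character at C4.

B: And the overall energy?

A: The forecaster reasoned that the amide's carbon-oxygen double bond would be much stronger than the carbon-nitrogen double bond it replaces. It expected the lost conjugation between alkene and pyridine ring to take some of that back, along with the terminal alkene. It concluded that the net change should still be downhill.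

B: Now the calculation.

A: One convention before any number: energies are given in electronic energy at ωB97M-V/def2-TZVP//B3LYP-D3(BJ)/def2-SVP in the gas phase, unless something else is named, and a barrier is counted from the reactant at its lowest located minimum. The calculation finds a 38.7 kcal/mol barrier in electronic energy above the reactant at its lowest located minimum at ωB97M-V/def2-TZVP//B3LYP-D3(BJ)/def2-SVP in the gas phase. The blind forecast of 29.0 kcal/mol for the barrier in electronic energy above the reactant at its lowest located minimum at ωB97M-V/def2-TZVP//B3LYP-D3(BJ)/def2-SVP in the gas phase came out 9.7 kcal/mol too low.

B: What happens as we leave the bare electronic energy?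

A: Next comes a 36.9 kcal/mol barrier in electronic energy with zero-point energy above the reactant at its lowest located minimum at ωB97M-V/def2-TZVP//B3LYP-D3(BJ)/def2-SVP in the gas phase. Then comes a 36.6 kcal/mol barrier in enthalpy above the reactant at its lowest located minimum at ωB97M-V/def2-TZVP//B3LYP-D3(BJ)/def2-SVP in the gas phase.

B: And the standard state?

A: For a dissolved species the standard state is the fixed concentration to which its free energy is referred. On that footing stands a 38.0 kcal/mol barrier in free energy (harmonic, 1 M) above the reactant at its lowest located minimum at ωB97M-V/def2-TZVP//B3LYP-D3(BJ)/def2-SVP in the gas phase.

B: What do other levels give on the same geometries?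

A: Keeping the structures of the saddle point and of the minima on both sides as B3LYP-D3(BJ)/def2-SVP gave them, the barrier in electronic energy above the reactant at its lowest located minimum in the gas phase is 33.8 kcal/mol at B3LYP-D3(BJ)/def2-SVP, 37.4 kcal/mol at B3LYP/6-31G(d), 32.2 kcal/mol at B3LYP-D3(BJ)/def2-TZVP, 39.9 kcal/mol at M06-2X/6-311+G(d,p) and 38.7 kcal/mol at ωB97M-V/def2-TZVP.

B: What do the continuum models do?

A: For acetonitrile, going from the gas phase to the SMD (solvation model based on density) continuum model of acetonitrile at B3LYP-D3(BJ)/def2-SVP, in electronic energy, lowers the barrier, counted from the reactant at its lowest located minimum, by 3.6 kcal/mol. For toluene, going from the gas phase to the SMD (solvation model based on density) continuum model of toluene at B3LYP-D3(BJ)/def2-SVP, in electronic energy, lowers the barrier, counted from the reactant at its lowest located minimum, by 1.5 kcal/mol.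

B: Where does the step lead?

A: The step has a reaction energy in electronic energy between the minima at the two ends of the path at ωB97M-V/def2-TZVP//B3LYP-D3(BJ)/def2-SVP in the gas phase that comes to -24.4 kcal/mol. It has a reaction energy in electronic energy between the separate, relaxed molecules of the two sides at ωB97M-V/def2-TZVP//B3LYP-D3(BJ)/def2-SVP in the gas phase that comes to -15.2 kcal/mol. The blind forecast of -15.0 kcal/mol for the reaction energy in electronic energy between the separate, relaxed molecules of the two sides at ωB97M-V/def2-TZVP//B3LYP-D3(BJ)/def2-SVP in the gas phase came out 0.2 kcal/mol too high, which counts as a hit.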